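`C[C:3](=O)[CH:8](C)O[C:4](O)=[O:7]`

Which bonds have to be made and broken among C8, C3, C4 and O7 in `C[C:3](=O)[CH:8](C)O[C:4](O)=[O:7]>>C[C:3](=O)[O:7][C:4]1(O)O[CH:8]1C`? In this step, as in every member of its class, a carbon-carbon bond forms, a carbon-oxygen bond forms, a carbon-carbon bond breaks and a carbon-oxygen double bond becomes a single bond; the members are steps that start from one molecule, all from two public data sets and recomputed here. Membership goes by the changing bonds and by which of them share an atom, not by what else the molecule bears; the largest member has 10 non-hydrogen atoms.

What is the starting molecule? It is one neutral open chain with two carbonyl groups: a ketone and a monoester of carbonic acid. C3 is the ketone carbon; it bears a methyl group and a doubly bonded oxygen, and it is joined to C8. C8 bears a methyl group, a hydrogen and the ester oxygen that links it to C4. C4 bears a hydroxyl group and is doubly bonded to O7.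

Which atoms change partners? C8-C3 breaks, and C8-C4 forms as a new bond between the two carbons already linked through the ester oxygen. C3-O7 forms as a new bond, and C4-O7 drops to a single bond.

What is new in the product? It holds a three-membered oxirane ring of C4, C8 and the former ester oxygen. C4 now bears three oxygens and C8. O7 now bridges C4 and C3, and C3 is the carbonyl carbon of an acetate ester.

Gas phase, electronic energies, barriers from the minimum at the reactant end of the path; the geometries come from B3LYP-D3(BJ)/def2-SVP. At B3LYP-D3(BJ)/def2-SVP this step's barrier is 83.3 kcal/mol, at ωB97M-V/def2-TZVP 83.2 kcal/mol: a move by -0.1 kcal/mol. Of its class 119 steps are computed alike: for them that move has a median of -0.3 kcal/mol, and eight of ten lie between -3.0 kcal/mol and +3.2 kcal/mol: this step lies inside that span. A small median move, -0.3 kcal/mol: the allowance is what to mind; for a next step computed alike expect the barrier at ωB97M-V/def2-TZVP within 3.5 kcal/mol of its barrier at B3LYP-D3(BJ)/def2-SVP plus the class's median: of the steps counted, eight of ten or more bear that out. 0.1 kcal/mol is this step's miss with nothing added, 0.2 kcal/mol its miss with the median added (83.3 kcal/mol gives 83.0 kcal/mol, against 83.2 kcal/mol at ωB97M-V/def2-TZVP); the second is within the allowance; for this one step adding the median widens the miss. The 119 steps counted include this step.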